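`C[C:2](=O)[NH:9]O[C:3](C)=[CH2:8]`

Four atoms make up the ring of reacting atoms at the saddle point: C2, N9, C3 and C8. Everything that changes in this step changes between them.

Start from the reactant `C[C:2](=O)[NH:9]O[C:3](C)=[CH2:8]`. N9 carries the acetyl carbon C2 on one side and an oxygen on the other. That oxygen is bonded to C3, and C3 holds a methyl group and a double bond to the methylene carbon C8. The product is `C[C:2](=O)[CH2:8][C@:3]1(C)O[NH:9]1`. Reading one structure against the other gives four changes. N9-C2 breaks. C2-C8 forms. N9-C3 forms. C3-C8 drops to a single bond. The oxygen stays bonded to both nitrogen and its carbon throughout. The product therefore holds a three-membered ring of carbon, oxygen and nitrogen. Net result: the acetyl group has moved from nitrogen to carbon, and the amide has become a ketone.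

The geometries of the saddle point and of the minima on both sides come from B3LYP-D3(BJ)/def2-SVP; the other levels are single points on those structures.

Questions for these notes. How high is the barrier for this step? What does each of the other levels give for it? What is the share of the dispersion term?

Convention before any number: energies are given in electronic energy at B3LYP-D3(BJ)/def2-SVP in the gas phase, unless something else is named, and a barrier is counted from the minimum at the reactant end of the path.

For the climb to the saddle point, keeping the structures of the saddle point and of the minima on both sides as B3LYP-D3(BJ)/def2-SVP gave them, the barrier in electronic energy above the minimum at the reactant end of the path in the gas phase is 71.0 kcal/mol at B3LYP-D3(BJ)/def2-SVP, 72.5 kcal/mol at B3LYP/def2-SVP and 71.0 kcal/mol at M06-2X/def2-TZVP.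

Next the reaction energies. The geometry's own level yields a reaction energy in electronic energy between the minima at the two ends of the path at B3LYP-D3(BJ)/def2-SVP in the gas phase that comes to 12.7 kcal/mol. Leaving out the dispersion term, one gets a reaction energy in electronic energy between the minima at the two ends of the path at B3LYP/def2-SVP//B3LYP-D3(BJ)/def2-SVP in the gas phase that comes to 13.2 kcal/mol. The third level returns a reaction energy in electronic energy between the minima at the two ends of the path at M06-2X/def2-TZVP//B3LYP-D3(BJ)/def2-SVP in the gas phase that comes to 8.1 kcal/mol.

Now the shifts in the barrier. On the dispersion term: at B3LYP-D3(BJ)/def2-SVP, in electronic energy, the D3(BJ) dispersion term lowers the barrier, counted from the minimum at the reactant end of the path, by 1.5 kcal/mol. As for the third level, going from B3LYP-D3(BJ)/def2-SVP to M06-2X/def2-TZVP//B3LYP-D3(BJ)/def2-SVP, in electronic energy in the gas phase, moves the barrier, counted from the minimum at the reactant end of the path, by 0.0 kcal/mol, which counts as about the same.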